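`N/[CH:1]=[C:7](\O)[CH:5]=O`

A: Begin with the ring in which the bonds change: at the saddle point the reacting atoms C1, C7, C5 and H5 form a ring of four atoms. The starting structure is `N/[CH:1]=[C:7](\O)[CH:5]=O`, an open chain. C1 bears the amino group, C7 the hydroxyl group, and C5 is the aldehyde carbon that holds H5.

B: And the product?

A: `N[C@H:1]1[C:5](=O)[C@H:7]1O`. C5-C1 forms. C5 is already joined to C7 and C7 to C1, so a three-membered carbon ring closes.

B: What becomes of H5?

A: C5-H5 breaks and C7-H5 forms. C7-C1 drops to a single bond. C5 keeps its carbonyl oxygen throughout.

B: Two bonds form and one breaks, all in the same step. How high is the barrier, and where was the geometry found?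

A: The convention comes before any number: the level is B3LYP-D3(BJ)/def2-SVP in the gas phase and the energies are given in electronic energy, unless something else is named; a barrier is counted from the minimum at the reactant end of the path. For the step, the optimised structures yield a barrier in electronic energy above the minimum at the reactant end of the path at B3LYP-D3(BJ)/def2-SVP in the gas phase that comes to 97.3 kcal/mol.

B: And the energy of the three-membered ring against the open chain?

A: The calculation finds a reaction energy in electronic energy between the minima at the two ends of the path at B3LYP-D3(BJ)/def2-SVP in the gas phase that comes to 47.2 kcal/mol.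

B: A barrier always belongs to some level. What do single points on the same set of optimised structures say? Take the same level without its dispersion term.

A: That single point gives a barrier in electronic energy above the minimum at the reactant end of the path at B3LYP/def2-SVP//B3LYP-D3(BJ)/def2-SVP in the gas phase that comes to 97.0 kcal/mol. Against the geometry's own level, going from B3LYP-D3(BJ)/def2-SVP to B3LYP/def2-SVP//B3LYP-D3(BJ)/def2-SVP, in electronic energy in the gas phase, moves the barrier, counted from the minimum at the reactant end of the path, by 0.3 kcal/mol, which counts as about the same.

B: Then the two levels with the other basis set, one after another.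

A: One of them has a barrier in electronic energy above the minimum at the reactant end of the path at M06-2X/def2-TZVP//B3LYP-D3(BJ)/def2-SVP in the gas phase that comes to 96.9 kcal/mol, with a reaction energy in electronic energy between the minima at the two ends of the path at M06-2X/def2-TZVP//B3LYP-D3(BJ)/def2-SVP in the gas phase that comes to 43.9 kcal/mol. In this case going from B3LYP-D3(BJ)/def2-SVP to M06-2X/def2-TZVP//B3LYP-D3(BJ)/def2-SVP, in electronic energy in the gas phase, moves the barrier, counted from the minimum at the reactant end of the path, by 0.4 kcal/mol, which counts as about the same.

B: And the remaining one?

A: There the step comes out with a barrier in electronic energy above the minimum at the reactant end of the path at ωB97M-V/def2-TZVP//B3LYP-D3(BJ)/def2-SVP in the gas phase that comes to 95.9 kcal/mol. Its companion is a reaction energy in electronic energy between the minima at the two ends of the path at ωB97M-V/def2-TZVP//B3LYP-D3(BJ)/def2-SVP in the gas phase that comes to 43.3 kcal/mol.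

B: Which way is that shift, and by how much?

A: For this saddle point, going from B3LYP-D3(BJ)/def2-SVP to ωB97M-V/def2-TZVP//B3LYP-D3(BJ)/def2-SVP, in electronic energy in the gas phase, lowers the barrier, counted from the minimum at the reactant end of the path, by 1.4 kcal/mol.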